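`C[CH2:4][NH:8][CH:5](N)[CH:6](C)O`

An amino group sits on C5 and a hydroxyl group and a methyl group on the neighbouring C6, while N8, bearing one hydrogen, joins C5 to C4, a methylene carbon with a methyl group of its own, in `C[CH2:4][NH:8][CH:5](N)[CH:6](C)O>>C/[CH:4]=[NH+:8]\[CH-:5]N.C[CH2:6]O`. Sorted by what happens to the bonds, this step stands with steps that start from one molecule, from two public data sets, recomputed at one level, in which likewise a carbon-hydrogen bond forms, a carbon-carbon bond breaks, a carbon-hydrogen bond breaks and a carbon-nitrogen single bond becomes a double bond. Of a structure only the changing bonds, and which of them have an atom in common, decide on membership; 10 non-hydrogen atoms is the largest member's size. The reactant is one open-chain molecule with three heteroatoms: N8, the nitrogen of the amino group and the oxygen of the hydroxyl group. C4 holds two hydrogens, H4 among them, and C5 and C6 hold one each. Along the chain, C4 is joined to N8, N8 to C5 and C5 to C6. Two bonds break, C5-C6 and C4-H4, and one forms, C6-H4. At the saddle point, C4, H4, C6, C5 and N8 make up a ring of five atoms. The step gives two molecules. One is ethanol, `C[CH2:6]O`, with the former H4 on C6 where C5 stood. In the other, `C/[CH:4]=[NH+:8]\[CH-:5]N`, C4-N8 rises to a double bond, N8 bears a formal positive charge and C5 a formal negative charge. The two formal charges cancel, and this product carries no net charge. B3LYP-D3(BJ)/def2-SVP, gas phase, for energies, geometries and harmonic frequencies alike; in this class one molecule passes through the saddle point, and both barriers count from the minimum at the reactant end of the path. To the electronic barrier is added the change in zero-point energy, the energy that a molecule's vibrations keep even at absolute zero. The electronic barrier of this step, 71.7 kcal/mol, becomes 66.0 kcal/mol with zero-point energy: the correction amounts to -5.7 kcal/mol. 69 steps counted for the class: a median correction of -5.8 kcal/mol, four in five between -6.5 kcal/mol and -4.4 kcal/mol; this step's correction lies inside that range. For a further step of the class: its electronic barrier less 5.8 kcal/mol, margin 1.4 kcal/mol: enough in at least four of five counted steps. Checked on this step itself: 65.9 kcal/mol from the rule, 66.0 kcal/mol from the calculation, a distance of 0.1 kcal/mol, inside the margin. This step's electronic barrier is better taken from ωB97M-V/def2-TZVP, which on the same geometries gives 79.8 kcal/mol.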